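The groups at the reacting atoms can be read straight off the drawing: `Fc1ccccc1/[CH:2]=[CH:1]/[CH2:7][N:6]=[N+:3]=[N-:9]>>Fc1ccccc1[C@H:2]([N:9]=[N+:3]=[N-:6])[CH:1]=[CH2:7]`.

As drawn, from left to right, this step is a [3,3]-sigmatropic shift of an allylic azide (Winstein rearrangement).

At C2 sits the aryl group, a benzene ring with fluorine on the ring carbon next to the one that holds C2, and C2 also bears one hydrogen. C2 is joined to C1 by a double bond, drawn trans, and C1 carries one hydrogen. Next along is C7, a methylene carbon, and it holds the azide through N6. The azide is a chain of three nitrogens: N6 on carbon, N3 in the middle with a formal positive charge, N9 at the free end with a formal negative charge. Beyond the aryl group and the azide, the three carbons carry only hydrogen.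

N9-C2 forms, so the nitrogen that was the free end of the azide is now the one on carbon. N6-C7 breaks, so N6 becomes the free end and takes on the formal negative charge. C7-C1 rises to a double bond, and C1-C2 drops to a single bond. The azide is drawn with two double bonds on both sides, and N3 keeps the middle place and its formal positive charge. No bond of the benzene ring changes. In the product, C2 bears the aryl group and the azide on one carbon and is a stereocentre, drawn as one of its two mirror forms, and C7 is a terminal methylene end.

Electronic energies in the gas phase, barriers from the reactant at its lowest located minimum; both levels on geometries from B3LYP-D3(BJ)/def2-SVP. At B3LYP-D3(BJ)/def2-SVP this step's barrier is 25.3 kcal/mol, at B3LYP-D3(BJ)/def2-TZVP 22.9 kcal/mol: a move by -2.4 kcal/mol. In its class, 46 steps computed alike, the same change comes to -2.2 kcal/mol in the median and to between -2.6 kcal/mol and -1.6 kcal/mol in eight of ten: this step lies inside that span. A next step of this class computed alike: its barrier at B3LYP-D3(BJ)/def2-SVP plus the class's median, give or take 0.6 kcal/mol, is what to expect at B3LYP-D3(BJ)/def2-TZVP: it held in eight of ten or more of these steps. On this step itself 25.3 kcal/mol with the median added gives 23.1 kcal/mol, 0.2 kcal/mol from the 22.9 kcal/mol at B3LYP-D3(BJ)/def2-TZVP: within that allowance; taken as it is, the barrier at B3LYP-D3(BJ)/def2-SVP misses that at B3LYP-D3(BJ)/def2-TZVP by 2.4 kcal/mol; this step is itself among the 46 steps counted.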